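Note to self, on what "the barrier" means for one saddle point.

The step as drawn: `c1cc(ccc1OC)-c1[nH]c2c([n:6]cc(c2)-c2ccc(cc2)F)n1.Fc1ccc(cc1)[CH2:2][Br:1]>>c1(-c2nc3[n+:6](cc(cc3[nH]2)-c2ccc(F)cc2)[CH2:2]c2ccc(F)cc2)ccc(cc1)OC.[Br-:1]`

The substrate is a fused bicycle of a six-membered ring and a five-membered ring, and a methoxyphenyl group hangs on the five-membered ring. N6 lies in the pyridine-type ring. One neighbour of N6 is a ring-fusion carbon, and the other is a ring carbon bearing one hydrogen. The next carbon around carries a para-fluorophenyl group. In the fluorobenzyl bromide, C2 is a methylene carbon bonded to Br1 and to a para-fluorophenyl ring. Between the two sides, N6-C2 forms and C2-Br1 breaks. In the product N6 bears a formal positive charge, and bromide stands apart as the anion.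

In kind, the step is a displacement of halide from an alkyl halide by the ring nitrogen of a pyridine-type ring.

So what is open? How high is the saddle point? What becomes of that number with another kind of energy, and what becomes of it with another zero?

For these notes, gas-phase electronic energy is meant, counted from the isolated molecules, if nothing else is said.

The energies and coordinates stem from a neural network potential named OrbMol v2.

The calculation gives the step a barrier of 22.9 kcal/mol in electronic energy above the isolated molecules. The barrier belongs to one initial conformer.

Next question: what about the low modes? In the treatment after Grimme, each vibration's entropy lies between that of a harmonic oscillator and that of a free rotor, the softer vibrations sitting closer to the rotor, while zero-point energy and enthalpy stay harmonic.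

With that treatment the step carries a barrier of 37.2 kcal/mol in free energy (low modes after Grimme, 1 atm and 298 K) above the separate molecules.

Put as a shift, the barrier from the separate molecules rises by 14.3 kcal/mol once free energy replaces electronic energy.

Now the zero: where does the count begin for two partners?

From the partners' complex the electronic barrier is 9.3 kcal/mol higher than from the isolated molecules.

Written out, the step then has a barrier of 32.2 kcal/mol in electronic energy above the two partners' complex.

The free-energy partner of that number is a barrier of 32.8 kcal/mol in free energy above the partners' complex. The potential imitates ωB97M-V in def2-TZVPD.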